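I start with the bonds in `[CH-:1]=[NH2+:5].CC(C[CH:2]=O)N(C)C>>CC(C[C:2](=O)[CH2:1][NH2:5])N(C)C`. C1-H2 forms. C1-C2 forms. C2-H2 breaks. C1-N5 drops to a single bond. That is my list, and now I read the partners. In `[CH-:1]=[NH2+:5]`, C1 carries one hydrogen and a double bond to N5, with a formal minus charge on C1 and a formal plus charge on N5. In `CC(C[CH:2]=O)N(C)C`, C2 is the aldehyde carbon. It holds the oxygen, H2 and a methylene group, and that chain goes on to a carbon with a methyl group and a dimethylamino group. Which hydrogen moves? H2 moves, from C2 to C1. In `CC(C[C:2](=O)[CH2:1][NH2:5])N(C)C`, C1 holds the former H2, its own hydrogen, C2 and N5. C2 is now a ketone carbon, and both formal charges are gone.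

At the saddle point, C1, C2 and H2 form a three-membered ring, and C1-N5 lies outside it. The calculation optimised that saddle point and the minima on both sides at B3LYP-D3(BJ)/def2-SVP. Every other level is a single point on those structures.

Two questions are open. How high is this barrier at each level? How far does each number lie from the one at the level of the geometry?

Now I need energies. Unless something else is named, an energy here is an electronic energy at B3LYP-D3(BJ)/def2-SVP in the gas phase, and a barrier is counted from the separated molecules. I start from a barrier in electronic energy above the separated molecules at B3LYP-D3(BJ)/def2-SVP in the gas phase that comes to 7.2 kcal/mol. I take the single points one by one, beginning with the level whose name stands nearest to that one. It returns a barrier in electronic energy above the separated molecules at B3LYP/def2-SVP//B3LYP-D3(BJ)/def2-SVP in the gas phase that comes to 11.5 kcal/mol. Two levels remain, and each uses another basis set. The next single point brings a barrier in electronic energy above the separated molecules at M06-2X/def2-TZVP//B3LYP-D3(BJ)/def2-SVP in the gas phase that comes to 15.2 kcal/mol. The last one brings a barrier in electronic energy above the separated molecules at ωB97M-V/def2-TZVP//B3LYP-D3(BJ)/def2-SVP in the gas phase that comes to 16.1 kcal/mol.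

That settles my first question. Now I set each of these numbers against the one I started from, and I keep the same order.

In electronic energy in the gas phase, the change from B3LYP-D3(BJ)/def2-SVP to B3LYP/def2-SVP//B3LYP-D3(BJ)/def2-SVP raises the barrier, counted from the separated molecules, by 4.3 kcal/mol. I move on to the second single point. In electronic energy in the gas phase, the change from B3LYP-D3(BJ)/def2-SVP to M06-2X/def2-TZVP//B3LYP-D3(BJ)/def2-SVP raises the barrier, counted from the separated molecules, by 8.0 kcal/mol. One level is left on my list. In electronic energy in the gas phase, the change from B3LYP-D3(BJ)/def2-SVP to ωB97M-V/def2-TZVP//B3LYP-D3(BJ)/def2-SVP raises the barrier, counted from the separated molecules, by 8.9 kcal/mol.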